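In `CC(=O)[CH:9]=[N+:7]=[N-:3].C1CC[C:5](=[S:4])C1>>CC(=O)[C@H:9]1[N:7]=[N:3][C:5]2(CCCC2)[S:4]1`, the diazo carbon C9 of `CC(=O)[CH:9]=[N+:7]=[N-:3]` carries one hydrogen and an acetyl group, and it is double-bonded to N7, the central nitrogen with the formal positive charge; N3, at the end of the chain, has the formal negative charge. In the thioketone `[S:4]=[C:5]1CCCC1`, C5 is a member of a cyclopentane ring, stands between two ring methylene groups and carries S4 through a double bond. As drawn, from left to right, this step is a 1,3-dipolar cycloaddition of a diazo compound to a thiocarbonyl group. Two bonds form: C9-S4 is a new bond between the diazo carbon and sulfur, and N3-C5 is a new bond between the terminal nitrogen and the thiocarbonyl carbon. In the same step, C9-N7 drops to a single bond, and S4-C5 drops to a single bond. The product `CC(=O)[C@H:9]1[N:7]=[N:3][C:5]2(CCCC2)[S:4]1` contains a new five-membered ring, and its formal charges are gone. C9 is now a stereocentre bearing hydrogen, the acetyl group, N7 and S4, while C5 is a spiro centre shared with the cyclopentane ring. Electronic energies in the gas phase, barriers from the separated molecules; both levels on geometries from B3LYP-D3(BJ)/def2-SVP. Between M06-2X/def2-TZVP and ωB97M-V/def2-TZVP this step's barrier moves by -1.2 kcal/mol: from 13.0 kcal/mol to 11.8 kcal/mol. That move has a median of -1.2 kcal/mol in its class (41 steps computed alike) and runs from -1.7 kcal/mol to -0.5 kcal/mol in eight of ten: this step lies inside that span. Take the barrier at M06-2X/def2-TZVP of a next step computed alike and add the median of its class; the barrier at ωB97M-V/def2-TZVP should lie within 0.7 kcal/mol of that: of the steps counted, eight of ten or more bear that out. Left as it stands, this step's 13.0 kcal/mol at M06-2X/def2-TZVP lies 1.2 kcal/mol from its barrier at ωB97M-V/def2-TZVP; the class's median added gives a sum of 11.8 kcal/mol, 0.0 kcal/mol away: within the allowance. The 41 steps counted include this step.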